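Bonds to make and unmake, read off `C/[N:2]=[N+:1](\C)[N-:4]c1ccccc1Cl.Br[C:9]#[CH:8]>>C[N:2]1[N:1](C)[N:4](c2ccccc2Cl)[C:9](Br)=[CH:8]1`: N2-C8 and N4-C9 form, N2-N1 drops to a single bond, and the triple bond C8-C9 drops to a double bond. As drawn, from left to right, this step is a 1,3-dipolar cycloaddition of an azimine to an alkyne.

Starting with the azimine: it is an open chain of three nitrogens, with N1 in the middle and N2 and N4 at the ends. N2 carries a methyl group and is double-bonded to N1. N1 carries the second methyl group and the formal plus charge. N4 carries the formal minus charge and an ortho-chlorophenyl ring, with the chlorine on the ring carbon next to the one bound to N4. N1-N4 is drawn as a single bond on both sides of the arrow.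

The alkyne is bromoacetylene, a two-carbon molecule: C9 carries the bromine and C8 the hydrogen. The pairing as drawn is N2 with C8 and N4 with C9. That puts the carbon with the bromine on the nitrogen with the aryl ring, and the carbon with the hydrogen on a nitrogen with a methyl group. No bond is drawn as breaking, and every atom of both molecules ends up in the one product.

The product is a neutral ring of five atoms, N2, N1, N4, C9 and C8, closed by the two new bonds. Its formal charges are gone, and C8-C9 is its one double bond.

On geometries from B3LYP-D3(BJ)/def2-SVP throughout: electronic energies in the gas phase, with barriers from the separated molecules. This step's barrier reads 17.5 kcal/mol at B3LYP-D3(BJ)/def2-SVP and 21.5 kcal/mol at ωB97M-V/def2-TZVP, a move by +4.0 kcal/mol. That move has a median of +6.0 kcal/mol in its class (255 steps computed alike) and runs from +3.8 kcal/mol to +7.3 kcal/mol in eight of ten: this step lies inside that span. The barrier at B3LYP-D3(BJ)/def2-SVP with the class's median added came within 2.2 kcal/mol of the barrier at ωB97M-V/def2-TZVP in eight of ten or more of these steps: allow for as much on a next step of the class. On this step itself 17.5 kcal/mol with the median added gives 23.5 kcal/mol, 2.0 kcal/mol from the 21.5 kcal/mol at ωB97M-V/def2-TZVP: within that allowance.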